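Look with me at the groups on and next to the reacting atoms in this step: `C[CH2:7][OH:1].CC(C)O[C@@H](C)[CH:8]=[O:4]>>C[CH:7]=[O:1].CC(C)O[C@@H](C)[CH2:8][OH:4]`. As drawn, from left to right, this step is an uncatalysed transfer of two hydrogens from an alcohol to a carbonyl group. What do you find on the left? The first molecule is ethanol, `C[CH2:7][OH:1]`. Its carbon C7 carries a methyl group, the hydroxyl oxygen O1, the hydrogen H7 and one further hydrogen, and O1 carries H1. The second molecule, `CC(C)O[C@@H](C)[CH:8]=[O:4]`, is an aldehyde: C8 is double-bonded to O4 and carries one hydrogen of its own. Its neighbouring carbon is a stereocentre that bears a methyl group, a hydrogen and an isopropoxy group. Which bonds must change? You can read that off the labels. H7 passes from C7 to C8: H7-C7 breaks and H7-C8 forms. H1 passes from O1 to O4: O1-H1 breaks and H1-O4 forms. C7-O1 rises to a double bond, and C8-O4 drops to a single bond. What stands on the right? You have the aldehyde `CC=O` and the alcohol `CC(C)O[C@@H](C)CO`. Every barrier here is an electronic energy at B3LYP-D3(BJ)/def2-SVP; nothing was optimised in a solvent model: the gas-phase geometries are kept, and the energy in such a model is computed on them as they are; barriers are heights above the separated molecules. In a conductor-like polarizable continuum model of acetonitrile this step's barrier is 19.3 kcal/mol; in the SMD (solvation model based on density) continuum model of acetonitrile it is 18.8 kcal/mol: the change of model shifts the barrier by -0.5 kcal/mol. In the class as counted, 249 steps, the same change of model shifts the barrier by -0.8 kcal/mol in the median, and by -1.0 kcal/mol to -0.5 kcal/mol in eight of ten; this step, itself counted, lies at the upper edge of that span. Should a further step of the class come up, the barrier in the SMD model of acetonitrile is estimated as the one in the conductor-like model of acetonitrile less 0.8 kcal/mol, in most cases within 0.3 kcal/mol (so far does the span reach from its median); the margin tells how well the one model's barrier can stand in for the other's, nothing on either model's accuracy. For the step at hand, 19.3 kcal/mol less 0.8 kcal/mol gives 18.5 kcal/mol, and the calculation in the SMD model of acetonitrile has 18.8 kcal/mol, and that leaves 0.3 kcal/mol, inside the margin; with nothing taken off the gap would be 0.5 kcal/mol.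

How often such an estimate holds was counted on some computed cases of the class; for further cases it may hold less often.

For steps of this kind the more reliable ωB97M-V/def2-TZVP puts the gas-phase barrier about 9 kcal/mol higher than B3LYP-D3(BJ)/def2-SVP does.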